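`C1CC([C@@H:8]([CH2:7][CH:3]=[CH2:6])[CH:5]=[CH2:4])C1>>C1CC(/[CH:8]=[CH:5]\[CH2:4][CH2:6][CH:3]=[CH2:7])C1`

`c1ccc(O[C@@H:8]([CH2:7][CH:3]=[CH2:6])[CH:5]=[CH2:4])cc1>>c1ccc(O/[CH:8]=[CH:5]\[CH2:4][CH2:6][CH:3]=[CH2:7])cc1`

Taken from left to right as drawn, the one reaction is a Cope rearrangement and so is the other.

One group is exchanged between the two structures: the cyclobutyl member has a cyclobutyl ring on C8, bonded through a ring carbon, and the phenoxy member has a phenoxy group on C8, bonded through its oxygen, with the benzene ring attached to that oxygen. On the left-hand side of each reaction, C8 is a saturated carbon carrying that group, a hydrogen, C7 and C5. C7 is bonded to C3, which has a double bond to the terminal carbon C6, and C5 has a double bond to the terminal carbon C4. On the right-hand side stands an open chain: the group on C8, then a cis double bond between C8 and C5, then C4 and C6 as two methylene carbons, and a terminal double bond between C3 and C7. In both reactions the right-hand side has the new bond C6-C4, and C7-C8 is gone. C3-C7 rises to a double bond and C8-C5 rises to a double bond; C6-C3 drops to a single bond and C5-C4 drops to a single bond. On each side the changed group sits directly on an atom whose bonds change: C8, an end of C7-C8 on the left-hand side and of the double bond C8-C5 on the right-hand side.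

The four numbers rest on the structures optimised in the gas phase; reaction energies are ranked with their signs, the more negative being the lower, and not ranked at 1.0 kcal/mol or less apart; only the medium changes; the reaction energies stay electronic and at B3LYP-D3(BJ)/def2-SVP; right-hand side less left-hand side, taken between the reactant and the product, each at its lowest located minimum: that is either member's reaction energy. The cyclobutyl member's reaction energy in the gas phase amounts to -1.4 kcal/mol, the phenoxy member's to -3.9 kcal/mol, so that the phenoxy member lies 2.5 kcal/mol lower. In a conductor-like polarizable continuum model of toluene the reaction energy of the cyclobutyl member is -1.4 kcal/mol and that of the phenoxy member -3.5 kcal/mol: the phenoxy member is lower in reaction energy by 2.1 kcal/mol. Run the phenoxy member's reaction forwards and the cyclobutyl member's backwards, on paper: the energy of that exchange is the phenoxy member's reaction energy less the cyclobutyl member's. The shifts from the gas phase to the conductor-like model of toluene are 0.0 kcal/mol (the cyclobutyl member) and +0.4 kcal/mol (the phenoxy member); with its sign, the difference is -2.5 kcal/mol before and -2.1 kcal/mol after the change, 0.4 kcal/mol apart. For 218 pairs from 172 reactions of the class, a reaction energy shifts by 0.1 kcal/mol in the median, a difference by 0.2 kcal/mol (sizes only); eight in ten differences change by 0.4 kcal/mol at most; ranking is possible in the gas phase for 157 pairs: in the conductor-like model of toluene the ranking comes out the same in 153, opposite in none, too close to call in 4; this pair is part of that count. For one more pair from the class, take the difference as it stands in the gas phase and use that value in the conductor-like model of toluene: eight pairs out of ten stay within 0.4 kcal/mol; the ranking is kept in 153 of 157 ranked pairs; in this class one reaction energy alone shifts no more than a difference changes: 0.1 kcal/mol against 0.2 kcal/mol in the median; the counts compare one setting with the other and give no verdict on the continuum model. The rule, applied to this pair, misses by 0.4 kcal/mol, within the 0.4 kcal/mol allowed; the ranking is the same both times: the phenoxy member lies lower in the gas phase and in the conductor-like model of toluene.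

How often such an estimate holds was counted on some computed cases of the class; for further cases it may hold less often.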